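Which bonds have to be made in `CC[N:2]=[N+:3]=[N-:1].C1COC([C:9]#[N:7])O1>>CC[n:2]1[n:3][n:1][n:7][c:9]1C1OCCO1`? Reading the labels, there are two: N2-C9 and N1-N7. N2 is the azide nitrogen that carries the ethyl group, and N1 is the terminal azide nitrogen. C9 and N7 are the carbon and the nitrogen of the cyano group, and C9 also carries the ring with the two oxygen atoms. No atom leaves either molecule: N3 stays between N2 and N1, and C9 stays joined to N7. The drawn product holds a five-membered ring of N2, N3, N1, N7 and C9. As drawn, from left to right, this step is a 1,3-dipolar cycloaddition of an organic azide to a cyano group.

What has to be known next? To begin with, where the saddle point was found. The calculation located it, along with the minima on both sides, at B3LYP-D3(BJ)/def2-SVP, and at the saddle point the reacting atoms form a ring of five atoms. Every other level named here is a single point on those geometries. Two questions stay open. How high is the barrier at each level, and how far apart do those levels put it?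

A figure means nothing until its terms are stated: what follows is electronic energy at B3LYP-D3(BJ)/def2-SVP in the gas phase, with each barrier counted from the separated molecules, wherever nothing else is named. The geometry's own level gives a barrier that comes to 14.8 kcal/mol above the separated molecules, in electronic energy at B3LYP-D3(BJ)/def2-SVP in the gas phase. From the same level comes a reaction energy of -37.1 kcal/mol between the separate, relaxed molecules of the two sides, in electronic energy at B3LYP-D3(BJ)/def2-SVP in the gas phase.

How much of that barrier belongs to the dispersion term? The level to ask is B3LYP/def2-SVP, which is the same level with that term removed. Its single point gives a barrier that comes to 21.0 kcal/mol above the separated molecules, in electronic energy at B3LYP/def2-SVP//B3LYP-D3(BJ)/def2-SVP in the gas phase. For the two ends of the step it gives a reaction energy of -30.7 kcal/mol between the separate, relaxed molecules of the two sides, in electronic energy at B3LYP/def2-SVP//B3LYP-D3(BJ)/def2-SVP in the gas phase. The size of the term itself still has to be stated. At B3LYP-D3(BJ)/def2-SVP, in electronic energy, the D3(BJ) dispersion term lowers the barrier, counted from the separated molecules, by 6.2 kcal/mol.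

What does a different functional give on the same basis set? The level to ask now is ωB97X-D/def2-SVP. Its single point comes to a barrier that comes to 17.8 kcal/mol above the separated molecules, in electronic energy at ωB97X-D/def2-SVP//B3LYP-D3(BJ)/def2-SVP in the gas phase. The two ends of the step stand at a reaction energy of -43.9 kcal/mol between the separate, relaxed molecules of the two sides, in electronic energy at ωB97X-D/def2-SVP//B3LYP-D3(BJ)/def2-SVP in the gas phase. Measured against the geometry's own level, going from B3LYP-D3(BJ)/def2-SVP to ωB97X-D/def2-SVP//B3LYP-D3(BJ)/def2-SVP, in electronic energy in the gas phase, raises the barrier, counted from the separated molecules, by 3.0 kcal/mol.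

One level remains, and it differs in functional and in basis set at once. What does it give for the same saddle point? Its single point comes to a barrier that comes to 20.7 kcal/mol above the separated molecules, in electronic energy at ωB97M-V/def2-TZVP//B3LYP-D3(BJ)/def2-SVP in the gas phase. For the two ends of the step there is a reaction energy of -37.6 kcal/mol between the separate, relaxed molecules of the two sides, in electronic energy at ωB97M-V/def2-TZVP//B3LYP-D3(BJ)/def2-SVP in the gas phase. Measured once more against the geometry's own level, going from B3LYP-D3(BJ)/def2-SVP to ωB97M-V/def2-TZVP//B3LYP-D3(BJ)/def2-SVP, in electronic energy in the gas phase, raises the barrier, counted from the separated molecules, by 5.9 kcal/mol.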